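`C[Si:8](C)(C)[N:1]1C[C@H](C=O)[C:6]1=[O:7]>>C[Si:8](C)(C)[O:7][C:6]1=[N:1]C[C@@H]1C=O`

`C[Si:8](C)(C)[N:1]1CC[C:6]1=[O:7]>>C[Si:8](C)(C)[O:7][C:6]1=[N:1]CC1`

Read from left to right, both reactions drawn here are of one class: each is a 1,3-shift of a silyl group from nitrogen to oxygen.

The formyl member and the hydrogen member share one reacting core: a four-membered lactam ring made up of N1, C6 and two further carbon atoms, with the carbonyl oxygen O7 on C6 and a trimethylsilyl group attached to N1 through Si8. In both reactions the Si8-O7 bond forms and the Si8-N1 bond breaks. In the same step N1-C6 rises to a double bond and C6-O7 drops to a single bond. The ring stays closed, and the three methyl groups on silicon take part in no bond change. One ring carbon lies between C6 and a methylene group that is bonded to N1, and this carbon holds the one difference: the formyl member bears a formyl group there, the hydrogen member a hydrogen atom, which makes that carbon a second methylene group. The changed group therefore stands on an atom next to C6, and that atom has no reacting bond of its own. Each product is a four-membered cyclic imidate with the trimethylsilyl group on O7; the formyl product retains its formyl group on the ring carbon next to C6.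

No lower barrier is named where the two lie within 1.0 kcal/mol; the level and the medium stay the same throughout: B3LYP-D3(BJ)/def2-SVP, in the gas phase; both kinds of energy rest on the geometries computed at B3LYP-D3(BJ)/def2-SVP, and the harmonic frequencies are computed there too; either member's barrier starts from the reactant at its lowest located minimum; 298.15 K and 1 atm, ideal gas, are the conditions of the free energies. For the formyl member the barrier in electronic energy is 40.8 kcal/mol, for the hydrogen member it is 38.8 kcal/mol: the hydrogen member has the lower barrier, by 2.0 kcal/mol. The barriers in free energy are 41.5 kcal/mol for the formyl member and 39.6 kcal/mol for the hydrogen member: the hydrogen member has the lower barrier, by 1.9 kcal/mol. The change from electronic energy to free energy moves the formyl member's barrier by +0.7 kcal/mol and the hydrogen member's by +0.8 kcal/mol: the gap (the hydrogen member's barrier less the formyl member's) goes from -2.0 kcal/mol to -1.9 kcal/mol and so moves by 0.1 kcal/mol. Across 236 counted pairs of 163 reactions in this class, a barrier's move has a median size of 0.6 kcal/mol, a gap's move one of 0.5 kcal/mol, and eight of ten gaps move by no more than 1.2 kcal/mol; where the gap is called in electronic energy, in 158 pairs, the order holds in free energy in 127, turns in 2 and is too close to call in 29; the class's count takes in this pair too. With a further pair of the class in view, what the gap is in electronic energy serves as the estimate in free energy, and eight of ten stay within 1.2 kcal/mol of that; the barriers themselves move somewhat further: 0.6 kcal/mol in the median against 0.5 kcal/mol, less than twice as far; the 1.2 kcal/mol comes from the spread of the gaps' moves and says nothing of the error of the harmonic treatment. This pair's gap moves by 0.1 kcal/mol, within the allowance of 1.2 kcal/mol; the order of the two holds, with the hydrogen member the lower in electronic energy as in free energy.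

How often such an estimate holds was counted on some computed cases of the class; for further cases it may hold less often.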